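The bonds to break in `C[C@@H:9]1[O:4][C:1](=O)[CH2:2][CH:7]=[C:8]1c1ccc(Cl)cc1>>C/[CH:9]=[C:8](\c1ccc(Cl)cc1)[CH:7]=[CH2:2].O=[C:1]=[O:4]` are C2-C1 and C9-O4. What gets made is double-bond character: C2-C7 rises to a double bond, C8-C9 rises to a double bond, and O4-C1 rises to a double bond. C7-C8 drops to a single bond. Reading the drawing the way I read any starting material, I see a six-membered ring of O4, C1, C2, C7, C8 and C9, with a carbonyl at C1, a methyl group on C9 and a chlorophenyl group on C8. Cutting C2-C1 and C9-O4 lifts out C1 with its two oxygens, O4 among them, as carbon dioxide. The carbons C2, C7, C8 and C9 stay joined in a chain and make up the diene, with a methylene end at C2. C9 is a stereocentre in the ring and a doubly bonded carbon in the diene. As drawn, from left to right, this step is a retro-hetero-Diels-Alder loss of carbon dioxide from a 3,6-dihydro-2-pyranone to a diene.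

When I see a barrier quoted, I want to know which level it belongs to, and here the same structures have been taken through three levels. The saddle point and the minima on both sides were optimised at B3LYP-D3(BJ)/def2-SVP in the gas phase. Each other level is a single-point energy on those structures. How high is the barrier for this step? How far apart do the levels put that number, and what does the reaction energy come to at each of them? Unless something else is named, an energy here is an electronic energy at B3LYP-D3(BJ)/def2-SVP in the gas phase, and a barrier is counted from the reactant at its lowest located minimum.

Take the shifts before the barriers themselves, one level at a time. Staying with the same basis set, in electronic energy in the gas phase, the change from B3LYP-D3(BJ)/def2-SVP to B3LYP/def2-SVP//B3LYP-D3(BJ)/def2-SVP moves the barrier, counted from the reactant at its lowest located minimum, by 0.7 kcal/mol, which counts as about the same. Moving on to the level with the other basis set, in electronic energy in the gas phase, the change from B3LYP-D3(BJ)/def2-SVP to B3LYP/6-31G(d)//B3LYP-D3(BJ)/def2-SVP moves the barrier, counted from the reactant at its lowest located minimum, by 0.1 kcal/mol, which counts as about the same (this shift includes the effect of dropping the dispersion correction).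

Now the barriers. The step has to pass a 37.2 kcal/mol barrier in electronic energy above the reactant at its lowest located minimum at B3LYP-D3(BJ)/def2-SVP in the gas phase. The saddle point carries a 37.9 kcal/mol barrier in electronic energy above the reactant at its lowest located minimum at B3LYP/def2-SVP//B3LYP-D3(BJ)/def2-SVP in the gas phase. The calculation also assigns it a 37.1 kcal/mol barrier in electronic energy above the reactant at its lowest located minimum at B3LYP/6-31G(d)//B3LYP-D3(BJ)/def2-SVP in the gas phase.

That leaves the whole change, from the ring to the diene and carbon dioxide. The step comes out with a reaction energy of 4.2 kcal/mol in electronic energy between the separate, relaxed molecules of the two sides at B3LYP-D3(BJ)/def2-SVP in the gas phase. Beside it stands a reaction energy of 0.0 kcal/mol in electronic energy between the separate, relaxed molecules of the two sides at B3LYP/def2-SVP//B3LYP-D3(BJ)/def2-SVP in the gas phase. The last entry for the same change is a reaction energy of 1.0 kcal/mol in electronic energy between the separate, relaxed molecules of the two sides at B3LYP/6-31G(d)//B3LYP-D3(BJ)/def2-SVP in the gas phase.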